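`C[N+:8](C)([O-:3])[CH2:9]/[CH:1]=[CH:4]/c1ccccc1Cl`

The question is which bonds change in this step and how high its barrier stands. Two methyl groups and a formally negative oxygen, O3, sit on the formally positive nitrogen N8, and a chlorophenyl group, with its chlorine ortho to the point of attachment, sits on C4 in `C[N+:8](C)([O-:3])[CH2:9]/[CH:1]=[CH:4]/c1ccccc1Cl>>C[N:8](C)[O:3][C@H:4](c1ccccc1Cl)[CH:1]=[CH2:9]`.

As drawn, from left to right, this step is a [2,3]-Meisenheimer rearrangement of an allylic amine oxide.

In the reactant, N8 carries four groups: the two methyl groups, O3 and the methylene carbon C9. C9 bears two hydrogens and is joined to C1, and C1 is doubly bonded to C4, with one hydrogen on each of these two alkene carbons. The double bond is drawn trans: the aryl group on C4 and C9 on C1 lie across it from each other. The chain from N8 through C9 and C1 to C4 is an allyl unit on nitrogen, and the aryl group stands at its other end. O3 and C4, the two atoms that become bonded, are linked in the reactant through three atoms: O3 is joined to N8, N8 to C9, C9 to C1 and C1 to C4.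

Four bonds change between these labelled atoms. C4-O3 forms and C9-N8 breaks. C1-C9 rises to a double bond and C4-C1 drops to a single bond. The bond between nitrogen and oxygen stands on both sides of the arrow, as do the two methyl groups on N8 and the aryl group on C4.

In the product `[CH2:9]=[CH:1][C@H:4]([O:3][N:8](C)C)c1ccccc1Cl`, nitrogen and oxygen carry no formal charge. The new bond C4-O3 makes O3 the link between N8 and C4, and C4 now bears O3, the aryl group, C1 and a hydrogen, a stereocentre drawn in one configuration. C1 and C9 make up a terminal vinyl group, with C9 as its methylene end.

Both barriers count from the reactant at its lowest located minimum, at B3LYP-D3(BJ)/def2-SVP, with geometries and harmonic frequencies of that level, as an ideal gas at 298.15 K and 1 atm; in this class one molecule passes through the saddle point. Added here are the changes in zero-point energy and thermal enthalpy and the entropy term, which is minus the temperature times the change in entropy. In electronic energy 8.6 kcal/mol, in free energy 7.8 kcal/mol: this reaction's correction comes to -0.8 kcal/mol. 33 reactions counted for the class: a median correction of -0.9 kcal/mol, four in five between -1.8 kcal/mol and -0.3 kcal/mol; here it lies inside that range. For a further reaction of the class: its electronic barrier less 0.9 kcal/mol, margin 0.9 kcal/mol: enough in at least four of five counted reactions. What the median correction gives here, 7.7 kcal/mol, misses the computed 7.8 kcal/mol by 0.1 kcal/mol: inside the margin. This step's electronic barrier is better taken from ωB97M-V/def2-TZVP, which on the same geometries gives 20.5 kcal/mol.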